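`CC(C)[C-:2]([N+:9](C)=[CH2:10])/[CH:7]=[C:5](/C)[CH3:8]`

How high is the climb for a hydrogen that has to travel from the methyl carbon C8 to the methylene carbon C10, at the far end of this ylide?

The step as drawn is `CC(C)[C-:2]([N+:9](C)=[CH2:10])/[CH:7]=[C:5](/C)[CH3:8]>>CC(C)/[C:2]([N:9](C)[CH3:10])=[CH:7]/[C:5](C)=[CH2:8]`. The step drawn here, read from left to right, is a [1,6] shift of hydrogen from a methyl group, cis to the dipole on the far carbon of the vinyl group, to the methylene end of a vinyl azomethine ylide, giving an N-methyl-1-aminodiene.

Which bonds have to change? One hydrogen moves: the H8-C8 bond breaks and the new H8-C10 bond forms. Reading along the chain from C8, the atoms are C5, C7, C2, N9 and C10. In the drawing, C8-C5 rises to a double bond, C5-C7 drops to a single bond, C7-C2 rises to a double bond and N9-C10 drops to a single bond.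

What sits on the reacting atoms? C8 is a methyl carbon on C5, which also carries another methyl group. C2 bears the formal negative charge and an isopropyl group, and N9 bears the formal positive charge and a methyl group.

Where does H8 stand at the saddle point? On the side of C8, the path opens with an H8-C8 distance of 1.12 Å at the reactant end of the path. The calculation finds lengths of 1.53 Å for H8-C10 and 1.27 Å for H8-C8 at the transition state, and the new bond arrives at an H8-C10 distance of 1.11 Å at the product end of the path.

How far has each of the two bonds come? To answer this, by bond order is meant the Wiberg bond order in the IAO basis, by charge the IAO charge, at B3LYP-D3(BJ)/def2-SVP. H8-C10 stands at 34% of its change in bond order at the transition state, and H8-C8 stands at 35% of its change in bond order. Does one of them run ahead of the other? At the transition state, H8-C8 and H8-C10 are about equally far along. The two forming and breaking bonds have made 34% of their change in bond order on average at the transition state. This is an early transition state.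

What has happened along the chain by then? The saddle point has a C8-C5 bond order of 1.26 at the transition state, a C7-C2 bond order of 1.36 and a C5-C7 bond order of 1.47. At the nitrogen end stands an N9-C10 bond order of 1.21.

What charge does the travelling hydrogen carry? The calculation has 0.13 e on H8 at the reactant end of the path, and then 0.14 e on H8 at the transition state.

Is there any stop on the way between reactant and product? The path runs in one stage.

Now the height of the climb. Unless something else is named, barriers are counted from the reactant at its lowest located minimum and given in free energy (harmonic, 1 M), in the gas phase, at ωB97M-V/def2-TZVP//B3LYP-D3(BJ)/def2-SVP. The hydrogen shift has a barrier of 5.7 kcal/mol above the reactant at its lowest located minimum, in free energy (harmonic, 1 M) at ωB97M-V/def2-TZVP//B3LYP-D3(BJ)/def2-SVP in the gas phase.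

Where does the step end? The diene closes the path with a reaction energy of -25.5 kcal/mol between the reactant and the product, each at its lowest located minimum, in free energy (harmonic, 1 M) at ωB97M-V/def2-TZVP//B3LYP-D3(BJ)/def2-SVP in the gas phase.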